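`Clc1ccc([C:1]#[N+:8][S-:6])cc1.Br[C:3]#[CH:9]`

One group separates these two reactions. On C3 of the triple-bonded partner, the bromo member carries a bromine atom and the methyl member carries a methyl group, with every other atom the same. The partner in the bromo member is `C#CBr`, that in the methyl member is `C#CC`, and both meet `[S-][N+]#Cc1ccc(Cl)cc1`. The bromo member, drawn with labels, is `Clc1ccc([C:1]#[N+:8][S-:6])cc1.Br[C:3]#[CH:9]>>Clc1ccc(-[c:1]2[n:8][s:6][cH:9][c:3]2Br)cc1`. Two bonds form, C1-C3 and S6-C9, and C3 is an atom of the new bond C1-C3. The varied group sits directly on that reacting atom. The product `Clc1ccc(-c2nscc2Br)cc1` holds a five-membered ring.

Three things have to be known about this swap. Does the barrier move at all, and in which direction? Do the two new bonds stand in the same relation at the saddle point in both members? Where does the charge on the reacting carbons sit?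

The barrier comes ahead of any talk of structure. For the energies, unless something else is named, an energy here is an electronic energy at ωB97M-V/def2-TZVP on geometries from B3LYP-D3(BJ)/def2-SVP in the gas phase, and a barrier is counted from the separated molecules. From the methyl member to the bromo member the barrier in electronic energy above the separated molecules at ωB97M-V/def2-TZVP//B3LYP-D3(BJ)/def2-SVP in the gas phase goes down by 2.3 kcal/mol, from 13.3 kcal/mol to 11.0 kcal/mol.

A barrier is one number, and a sceptic wants to see the saddle point behind it. In what comes next, by bond order is meant the Wiberg bond order in the IAO basis, by charge the IAO charge, at B3LYP-D3(BJ)/def2-SVP. The varied group stands on C3. The bond to ask about now is C1-C3, with S6-C9 beside it. How far has each come in the two members? S6-C9 and C1-C3 are about equally far along at the transition state of the bromo member, and at the transition state of the methyl member, S6-C9 and C1-C3 are about equally far along. Where along the path do these saddle points stand? The transition state is early in both members.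

Bond progress is one measure, and the charge on the carbon that bears the group is another. What does C3 carry? The charge on C3 at the transition state of the bromo member, -0.22 e, is more negative than that at the transition state of the methyl member, -0.07 e. C1 stands at the other end of C1-C3, and it needs the same check. The calculation places 0.12 e on C1 at the transition state of the bromo member and 0.10 e on C1 at the transition state of the methyl member. What remains at the saddle point are S6, C9 and the evenness of the bond changes, and each has to be tested. The two members are about the same in the mean share of their change in bond order that the two forming bonds have made, the charge on S6, the charge on C9 and the synchronicity, all at the transition state.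

Then the end of the step: what does each member come to once the ring is closed? The reaction energy in electronic energy between the separate, relaxed molecules of the two sides at ωB97M-V/def2-TZVP//B3LYP-D3(BJ)/def2-SVP in the gas phase for the bromo member, -90.8 kcal/mol, is lower than that for the methyl member, -84.4 kcal/mol.

Does the order of the two barriers hang on the method? The barrier in electronic energy above the separated molecules at B3LYP-D3(BJ)/def2-SVP in the gas phase for the bromo member, 7.6 kcal/mol, is lower than that for the methyl member, 9.9 kcal/mol.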